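Look at the groups on the reacting atoms as you read this reaction: `C[CH:2]=[C:6]=O.CC(C)(C)[CH:8]=[C:1]=O>>CC(C)(C)[C@H:8]1[C:6](=O)[C@H:2](C)[C:1]1=O`. As drawn, from left to right, this step is a [2+2] cycloaddition of two ketenes to a cyclobutane-1,3-dione. What does each molecule bring? `C[CH:2]=[C:6]=O` is methylketene: C2 bears a methyl group and one hydrogen and is doubly bonded to C6. C6 bears no substituent, only its two double bonds, one to C2 and one to oxygen. `CC(C)(C)[CH:8]=[C:1]=O` is tert-butylketene: C8 bears a tert-butyl group and one hydrogen and is doubly bonded to C1, and C1 has its own double bond to oxygen. So you have two carbons with an alkyl group, C2 and C8, and two carbonyl carbons, C6 and C1. Which atom joins which? Each alkyl-bearing carbon joins the carbonyl carbon of the other molecule. C2-C1 forms, joining the methyl-bearing carbon to the carbonyl carbon of tert-butylketene. C6-C8 forms, joining the carbonyl carbon of methylketene to the carbon with the tert-butyl group. Two bonds form, then, and no bond breaks. What becomes of the old carbon-carbon double bonds? C2-C6 drops to a single bond, and C8-C1 drops to a single bond. Both carbon-oxygen double bonds stand on both sides of the drawing, and no hydrogen changes its carbon. What is new in the product is a four-membered ring of carbons, in which the ketone carbons C6 and C1 alternate with C2, now bearing methyl and hydrogen between them, and C8, now bearing tert-butyl and hydrogen between them. Counted from the separated molecules; in this class two molecules meet at the saddle point; all at B3LYP-D3(BJ)/def2-SVP in the gas phase, the geometries and harmonic frequencies too. Added here is the change in zero-point energy, the energy that a molecule's vibrations keep even at absolute zero. 14.6 kcal/mol in electronic energy, 16.3 kcal/mol with zero-point energy: a correction of +1.7 kcal/mol. In the 99 reactions counted for this class the median correction is +1.2 kcal/mol, four in five from +0.7 kcal/mol to +1.7 kcal/mol. A margin of 0.5 kcal/mol around the electronic barrier plus 1.2 kcal/mol took in at least four in five of these reactions: keep it for a further reaction. 14.6 kcal/mol plus 1.2 kcal/mol makes 15.8 kcal/mol; computed: 16.3 kcal/mol; the gap, 0.5 kcal/mol, lies inside the margin.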